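What barrier and what reaction energy does each of three levels of theory give for the step below, and what shift in the barrier separates each level from the level of the geometry?

In the step `C[Se@@:9](=[O:2])[CH2:4][CH2:3]c1ccc(OC(F)(F)F)cc1>>C[Se:9][OH:2].FC(F)(F)Oc1ccc([CH:3]=[CH2:4])cc1`, Se9 carries a methyl group, a doubly bonded O2 and the methylene carbon C4. Next to C4 stands C3, which bears H3 and an aryl ring with a trifluoromethoxy group in the para position. O2 and H3 start on different atoms, O2 on Se9 and H3 on C3, and Se9 and C3 are both joined to C4. On the right-hand side, Se9 keeps its methyl group and holds O2 by a single bond, and O2 carries the former H3. The aryl ring now stands on a vinyl group. Two bonds break, C4-Se9 and H3-C3, and H3-O2 forms, while C3-C4 rises to a double bond.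

As drawn, from left to right, this step is a selenoxide syn elimination.

How high is the barrier to this reorganisation, and how far does the number differ from level to level? The saddle point and the minima on both sides were optimised at B3LYP-D3(BJ)/def2-SVP, and each other level enters as a single point on those geometries. The level is B3LYP-D3(BJ)/def2-SVP in the gas phase and the energies are given in electronic energy, unless something else is named; a barrier is counted from the reactant at its lowest located minimum. For the step from `C[Se@@](=O)CCc1ccc(OC(F)(F)F)cc1`, the calculation gives a barrier of 18.3 kcal/mol in electronic energy above the reactant at its lowest located minimum at B3LYP-D3(BJ)/def2-SVP in the gas phase. The first single point yields a barrier of 20.0 kcal/mol in electronic energy above the reactant at its lowest located minimum at B3LYP/6-31G(d)//B3LYP-D3(BJ)/def2-SVP in the gas phase. The second yields a barrier of 20.9 kcal/mol in electronic energy above the reactant at its lowest located minimum at PBE0-D3(BJ)/def2-TZVP//B3LYP-D3(BJ)/def2-SVP in the gas phase.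

What lies between the two sides of the step, once the molecules are apart? The geometry's own level arrives at a 1.8 kcal/mol reaction energy in electronic energy between the separate, relaxed molecules of the two sides at B3LYP-D3(BJ)/def2-SVP in the gas phase. The first single point brings a -2.7 kcal/mol reaction energy in electronic energy between the separate, relaxed molecules of the two sides at B3LYP/6-31G(d)//B3LYP-D3(BJ)/def2-SVP in the gas phase. The second brings a 6.6 kcal/mol reaction energy in electronic energy between the separate, relaxed molecules of the two sides at PBE0-D3(BJ)/def2-TZVP//B3LYP-D3(BJ)/def2-SVP in the gas phase.

What shift in the barrier goes with each change of level? In electronic energy in the gas phase, the change from B3LYP-D3(BJ)/def2-SVP to B3LYP/6-31G(d)//B3LYP-D3(BJ)/def2-SVP raises the barrier, counted from the reactant at its lowest located minimum, by 1.8 kcal/mol. For the second single point, in electronic energy in the gas phase, the change from B3LYP-D3(BJ)/def2-SVP to PBE0-D3(BJ)/def2-TZVP//B3LYP-D3(BJ)/def2-SVP raises the barrier, counted from the reactant at its lowest located minimum, by 2.6 kcal/mol.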